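Let us start at the whiteboard with the frontier orbitals of the two molecules we have drawn, where partner A is `N#Cc1cccc([N:6]=[N+:3]=[N-:4])c1`, which bears N3, N4 and N6, and partner B is `[CH:1]1=[CH:8]OCC1`, which bears C1 and C8. Partner A has the HOMO of partner A at -7.0 eV at B3LYP-D3(BJ)/def2-SVP and the LUMO of partner A at -2.0 eV at B3LYP-D3(BJ)/def2-SVP. Partner B has the HOMO of partner B at -5.8 eV at B3LYP-D3(BJ)/def2-SVP and the LUMO of partner B at 0.8 eV at B3LYP-D3(BJ)/def2-SVP. Which pairing of an occupied with an empty orbital is the closer one? The gap from the HOMO of partner A to the LUMO of partner B at B3LYP-D3(BJ)/def2-SVP, 7.8 eV, is larger than the gap from the HOMO of partner B to the LUMO of partner A at B3LYP-D3(BJ)/def2-SVP, 3.7 eV.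

Now we write out the step with its labels: `N#Cc1cccc([N:6]=[N+:3]=[N-:4])c1.C1C[CH:1]=[CH:8]O1>>N#Cc1cccc([N:6]2[N:3]=[N:4][C@H:8]3OCC[C@@H:1]23)c1`. As drawn, from left to right, this step is a 1,3-dipolar cycloaddition of an azide to an alkene. We read the structures next. N6-C1 forms and N4-C8 forms, so a five-membered ring closes through N6, N3, N4, C8 and C1. C1-C8 drops to a single bond, and N6-N3 drops to a single bond. N6 carries the aryl ring with its cyano group, and C8 carries the ring oxygen of partner B. Do the bonds change in one go or by way of an intermediate? How long are the new bonds at the saddle point, and how far has each come? And which way do electrons move?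

We take the path as a whole: along the path the bonds change in one stage. The optimised saddle point has 2.19 Å for N6-C1 and 2.14 Å for N4-C8 at the transition state. Before we go on to progress, a word on terms: by bond order is meant the Wiberg bond order in the IAO basis, by charge the IAO charge. N6-C1 has made 31% of its change in bond order at the transition state, and N4-C8 has made 36% of its change in bond order. This is an early transition state. As for the electrons, partner B has given up 0.16 e of charge at the transition state, and partner A has taken up 0.16 e of charge at the transition state.

Now we can ask how high the climb is. For the energies, here the level is B3LYP-D3(BJ)/def2-SVP in the gas phase, energies are told in electronic energy and a barrier is measured from the complex of the two partners, save where something else is named. The calculation gives a barrier of 20.8 kcal/mol in electronic energy above the complex of the two partners at B3LYP-D3(BJ)/def2-SVP in the gas phase. What does it cost to bend each partner into its shape at the saddle point? The electronic distortion energy of partner A at B3LYP-D3(BJ)/def2-SVP in the gas phase, 24.0 kcal/mol, is larger than that of partner B, 6.9 kcal/mol. And where does the step end? The path closes with a -23.9 kcal/mol reaction energy in electronic energy between the minima at the two ends of the path at B3LYP-D3(BJ)/def2-SVP in the gas phase.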